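`C[C@@H:8]([C:1](=O)O)/[C:4](N)=[CH:7]/N`

Two bonds carry this rearrangement: C1-C7 forms and C8-C1 breaks. In the reactant `C[C@@H:8]([C:1](=O)O)/[C:4](N)=[CH:7]/N` the carboxyl carbon C1 is attached to C8, the carbon that also bears the methyl group. C8 is joined to C4, which carries an amino group, and C4 is double-bonded to C7, which carries the other amino group. In the product `C/[CH:8]=[C:4](/N)[C@@H:7](N)[C:1](=O)O` the carboxyl group stands on C7.

The drawn structures show what goes with this shift. C8-C4 rises to a double bond, and C4-C7 drops to a single bond. The acid group moves from one end of a chain of three carbons to the other, and the double bond moves the opposite way. At the transition state the reacting atoms C1, C8, C4 and C7 form a ring of four atoms.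

Several things are open. How high is the barrier? Where on the path does the transition state lie? Does C1 let go of C8 while it takes hold of C7, or does one of these changes run ahead of the other?

Two conventions are needed for what comes next. On energies, unless something else is named, an energy here is an electronic energy at B3LYP-D3(BJ)/def2-SVP in the gas phase, and a barrier is counted from the minimum at the reactant end of the path. On the bonds, the charges are IAO charges and the bond orders are of Wiberg's kind, in the IAO basis.

The place to start is near the reactant end, with the distance from C1 to each of its two partners. The calculation finds that at 2% of the stretch of the path in which the bonds change the electronic energy at B3LYP-D3(BJ)/def2-SVP in the gas phase is 28.1 kcal/mol above the minimum at the reactant end of the path, with C1-C7 at 2.32 Å (bond order 0.09), C8-C1 at 1.53 Å (0.93).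

What does the top of the path cost? The climb comes out as a barrier of 55.4 kcal/mol in electronic energy above the minimum at the reactant end of the path at B3LYP-D3(BJ)/def2-SVP in the gas phase. On the same geometries, a second level gives a barrier of 54.5 kcal/mol in electronic energy above the minimum at the reactant end of the path at ωB97M-V/def2-TZVP//B3LYP-D3(BJ)/def2-SVP in the gas phase.

Where does this top lie? In the computed path the transition state comes at 51% of the stretch of the path in which the bonds change.

Beyond the top, the same two distances are again the thing to look at, now on the product side. Here at 77% of the stretch of the path in which the bonds change the electronic energy at B3LYP-D3(BJ)/def2-SVP in the gas phase is 43.3 kcal/mol above the minimum at the reactant end of the path, with C1-C7 at 1.57 Å (bond order 0.88), C8-C1 at 2.06 Å (0.28).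

That leaves the question of sequence between the new bond and the old one. Followed through the bond orders, along the path C8-C1 lags behind C1-C7.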